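In the triazine `c1coc(-[c:3]2nc[cH:8][n:2][n:7]2)n1`, C3 carries an oxazole ring, bonded through the oxazole carbon that lies between its oxygen and its nitrogen, and C3 stands between N7 and the unlabelled ring nitrogen. C8 carries a hydrogen and stands next to N2, while N2 and N7 are bonded to each other and carry no substituent. In the alkyne `Clc1cccc([C:6]#[CH:4])c1`, C6 carries a phenyl ring with a chlorine meta to the alkyne, and C4 carries a hydrogen. The product side holds the pyridine `Clc1cccc(-[c:6]2[c:3](-c3ncco3)nc[cH:8][cH:4]2)c1` and dinitrogen `[N:7]#[N:2]`.

As drawn, from left to right, this step is a Diels-Alder reaction of a triazine or pyridazine with an alkyne in which dinitrogen leaves in the same kinetic step. From the saddle point the path followed at this level leads down to the aromatic ring and dinitrogen and passes the bicyclic adduct's geometry without stopping at a minimum.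

Two bonds are new on the product side: C8-C4 forms and C3-C6 forms. Two bonds of the triazine ring are gone: C8-N2 breaks and N7-C3 breaks. The unlabelled nitrogen is the ring nitrogen of the pyridine, where C3 stands between it and C6, and C8 stands between C4 and the unlabelled ring carbon. The oxazole ring and the chlorophenyl group sit on adjacent ring carbons of the pyridine, C3 and C6. The C4-C6 bond, drawn triple in the alkyne, is a ring bond of the pyridine. The N2-N7 bond, a ring bond of the triazine, is the triple bond of dinitrogen.

Each reaction energy is taken between the separate, relaxed molecules of the two sides; the comparison is of electronic energies in the gas phase; only the level of the energy changes: the geometries are those of B3LYP-D3(BJ)/def2-SVP. This step's reaction energy is -98.0 kcal/mol at B3LYP-D3(BJ)/def2-SVP and -101.3 kcal/mol at ωB97M-V/def2-TZVP: a shift of -3.3 kcal/mol. Within the class, over 156 counted steps, the median shift is -2.1 kcal/mol, with eight of ten between -3.2 kcal/mol and -1.1 kcal/mol; among those counted, this step lies under that span. On a further step of the class, take 2.1 kcal/mol off the value at B3LYP-D3(BJ)/def2-SVP, and the result estimates its reaction energy at ωB97M-V/def2-TZVP, allowing 1.1 kcal/mol, that span's farthest reach from its median; the margin tells how well the one level can stand in for the other in this class, not how accurate either is. Applied to this step, the rule turns -98.0 kcal/mol into -100.1 kcal/mol (less 2.1 kcal/mol); the value computed at ωB97M-V/def2-TZVP is -101.3 kcal/mol, 1.2 kcal/mol away, outside the margin.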